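Student: If one open chain can close to a four-membered ring along two paths, which of the two has to get over which barrier?

Let us start with what the drawing shows. The starting structure is `C/[N:9]=[C:8](C)/[C:6](C)=[CH:1]\N`. Four atoms do the work: N9, C8, C6 and C1, joined in a row. N9 is an imine nitrogen and carries a methyl group. C8 and C6 each carry a methyl group as well. C1 is the end carbon of the alkene; it carries one hydrogen and an amino group. The two ends of this row, C1 and N9, are not bonded at the start.

Now the two paths. On both paths the C1-N9 bond forms, and that closes a ring of four atoms. Along with it, C8-N9 drops to a single bond, C6-C1 drops to a single bond, and C8-C6 rises to a double bond. The list of changing bonds is identical for the two paths. They go by the names path 2 and path 1, and their drawings differ only in a stereo mark on the product: path 2 ends at `C[C:6]1=[C:8](C)[N:9](C)[CH:1]1N`, with no configuration written at C1, and path 1 ends at `C[C:6]1=[C:8](C)[N:9](C)[C@H:1]1N`, with a configuration given at C1. The two paths are one and the same reaction, which gives both enantiomers, and any gap between their numbers comes only from the shapes of the structures computed, not from the hand or stereo mark drawn. In both rings C1 bears four different neighbours: N9, C6, the amino nitrogen and a hydrogen.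

What would one expect before seeing any number? The forecaster reasoned that the ring has a single stereocentre, at C1, and that the ring nitrogen would hold no fixed configuration. It reasoned that the chain could twist shut in two senses, and that these should lead to the two mirror-image forms through mirror-image transition states. With no chiral influence around, such saddle points should have equal energy. The forecaster thought that only the settings of the methyl groups and of the amino group could split them. The forecaster held that the substituents on C1 and N9 would act identically on both paths. The two barriers were therefore expected to be essentially equal.

Now follow each path to its saddle point, where the reacting atoms form a ring of four. A word on the quantities used there: the bond orders are of Wiberg's kind, in the IAO basis and the charges are IAO charges, at B3LYP-D3(BJ)/def2-SVP. Placed side by side, the two paths are about the same in the C1-N9 distance, the charge on C1 and the charge on N9, all at the transition state. As for the position along the way, the transition state is early in both paths.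

Next the heights, and with them a convention: what follows is electronic energy at ωB97M-V/def2-TZVP on geometries from B3LYP-D3(BJ)/def2-SVP in the gas phase wherever nothing else is named, with each barrier counted from the minimum at the reactant end of the path. The calculation gives a gap between the paths: the barrier in electronic energy above the minimum at the reactant end of the path at ωB97M-V/def2-TZVP//B3LYP-D3(BJ)/def2-SVP in the gas phase of path 2 and that of path 1 lie 0.0 kcal/mol apart, which counts as about the same. At the level of the geometries the calculation gives a barrier on path 2 of 48.7 kcal/mol in electronic energy above the minimum at the reactant end of the path at B3LYP-D3(BJ)/def2-SVP in the gas phase. It also gives a barrier on path 1 of 48.7 kcal/mol in electronic energy above the minimum at the reactant end of the path at B3LYP-D3(BJ)/def2-SVP in the gas phase. For the ends of the paths, the reaction energy in electronic energy between the minima at the two ends of the path at ωB97M-V/def2-TZVP//B3LYP-D3(BJ)/def2-SVP in the gas phase on path 1, 18.7 kcal/mol, and that on path 2, 18.7 kcal/mol, are about the same.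

So to your question: path 1 and path 2 are the same reaction, and there is no winner to name. On the forecast: the blind forecast that the two barriers would come out about the same holds: the barrier in electronic energy above the minimum at the reactant end of the path at ωB97M-V/def2-TZVP//B3LYP-D3(BJ)/def2-SVP in the gas phase on path 1, 48.6 kcal/mol, and that on path 2, 48.6 kcal/mol, are about the same.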